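`N#CC[C:8]([CH:7]=[CH2:3])=[N+:6]=[N-:9]`

The carbon C8 bears three groups as drawn: the diazo unit N6 and N9, the vinyl unit C7 and C3, and a cyanomethyl group. The reaction as drawn is `N#CC[C:8]([CH:7]=[CH2:3])=[N+:6]=[N-:9]>>N#CC[C:8]1=[CH:7][CH2:3][N:9]=[N:6]1`.

C3 and N9 stand at the two ends of the chain that runs through C7, C8 and N6. The C3-N9 bond forms, C7-C8 rises to a double bond, and C3-C7 and N6-C8 drop to single bonds. The product has a five-membered ring that holds two nitrogens.

The step drawn here, read from left to right, is a 1,5-electrocyclisation of a vinyldiazo compound to a 3H-pyrazole.

How high should this closure be? One would expect the ring to close in a single motion of the pi system. The forecaster reasoned that C3 and N9 would come close at little cost. It expected the main expense to lie in twisting the alkene out of conjugation and bending the diazo group. It expected the cyanomethyl group to stabilize the diazo reactant slightly by inductive withdrawal and so to raise the barrier a little.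

How much energy should the closure release? The forecaster reasoned that the reaction would release energy because the high-energy diazo group would give way to a cyclic azo linkage. It thought that the ring with one saturated carbon would limit the gain.

How high is the barrier in the calculation? Here, what follows is electronic energy at ωB97M-V/def2-TZVP on geometries from B3LYP-D3(BJ)/def2-SVP in the gas phase wherever nothing else is named, with each barrier counted from the reactant at its lowest located minimum. The blind forecast of 17.0 kcal/mol for the barrier in electronic energy above the reactant at its lowest located minimum at ωB97M-V/def2-TZVP//B3LYP-D3(BJ)/def2-SVP in the gas phase was 8.1 kcal/mol too low.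

What happens when the vibrations enter? Including zero-point energy yields a barrier in electronic energy with zero-point energy above the reactant at its lowest located minimum at ωB97M-V/def2-TZVP//B3LYP-D3(BJ)/def2-SVP in the gas phase that comes to 24.0 kcal/mol. For enthalpy there is a barrier in enthalpy above the reactant at its lowest located minimum at ωB97M-V/def2-TZVP//B3LYP-D3(BJ)/def2-SVP in the gas phase that comes to 23.4 kcal/mol. Free energy comes with a barrier in free energy (harmonic, 1 atm) above the reactant at its lowest located minimum at ωB97M-V/def2-TZVP//B3LYP-D3(BJ)/def2-SVP in the gas phase that comes to 24.7 kcal/mol.

The treatment of low modes after Grimme gives each vibration an entropy between that of a harmonic oscillator and that of a free rotor, closer to the rotor the softer the vibration, while zero-point energy and enthalpy stay harmonic. That treatment brings a barrier in free energy (low modes after Grimme, 1 atm) above the reactant at its lowest located minimum at ωB97M-V/def2-TZVP//B3LYP-D3(BJ)/def2-SVP in the gas phase that comes to 24.7 kcal/mol.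

What does the choice of functional do? Keeping the structures of the saddle point and of the minima on both sides as B3LYP-D3(BJ)/def2-SVP gave them, the barrier in electronic energy above the reactant at its lowest located minimum in the gas phase is 25.5 kcal/mol at B3LYP-D3(BJ)/def2-SVP, 27.1 kcal/mol at M06-2X/6-31G(d), 24.5 kcal/mol at PBE0-D3(BJ)/def2-TZVP, 26.9 kcal/mol at ωB97X-D/def2-SVP and 25.1 kcal/mol at ωB97M-V/def2-TZVP.

What does a continuum medium do to the barrier? Going from the gas phase to the SMD (solvation model based on density) continuum model of toluene at B3LYP-D3(BJ)/def2-SVP, in electronic energy, moves the barrier, counted from the reactant at its lowest located minimum, by 0.4 kcal/mol, which counts as about the same. With a second solvent, going from the gas phase to the SMD (solvation model based on density) continuum model of acetonitrile at B3LYP-D3(BJ)/def2-SVP, in electronic energy, moves the barrier, counted from the reactant at its lowest located minimum, by 0.0 kcal/mol, which counts as about the same.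

Where does the step lead? The step has a reaction energy in electronic energy between the minima at the two ends of the path at ωB97M-V/def2-TZVP//B3LYP-D3(BJ)/def2-SVP in the gas phase that comes to -18.5 kcal/mol. The blind forecast of -16.0 kcal/mol for the reaction energy in electronic energy between the separate, relaxed molecules of the two sides at ωB97M-V/def2-TZVP//B3LYP-D3(BJ)/def2-SVP in the gas phase was 1.3 kcal/mol too high, which counts as a hit.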